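In `C[N:6]([CH3:1])[CH2:3]C#N` the nitrogen N6 carries three carbon substituents: a methyl group that takes no part, the methyl carbon C1 with its hydrogen H1, and the methylene carbon C3, which holds the hydrogen H3 and a cyano group. C1 and C3 are both bonded directly to N6, so the two hydrogens that leave sit on carbons one atom apart. The labelled step is `C[N:6]([CH3:1])[CH2:3]C#N>>C[N+:6]([CH2-:1])=[CH:3]C#N.[H][H]`. As drawn, C1-H1 breaks, C3-H3 breaks, and H1-H3 forms, which sets free `[H][H]`. What remains is `[CH2-:1][N+:6](C)=[CH:3]C#N`, drawn with a positive formal charge on N6, a negative formal charge on C1, and a double bond from N6 to C3, the carbon that keeps the cyano group. At the saddle point the reacting atoms C1, H1, H3, C3 and N6 form a ring of five atoms. The saddle point and the minima on both sides of it were optimised at B3LYP-D3(BJ)/def2-SVP in the gas phase; every other level enters as a single point on those geometries.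

Two carbon-hydrogen bonds are given up and one bond between hydrogens is made. How high is the barrier for that exchange, and how does the number move when the level changes? For what comes next, energies are given in electronic energy at B3LYP-D3(BJ)/def2-SVP in the gas phase, unless something else is named, and a barrier is counted from the minimum at the reactant end of the path. For the geometry's own level the calculation gives a 61.2 kcal/mol barrier in electronic energy above the minimum at the reactant end of the path at B3LYP-D3(BJ)/def2-SVP in the gas phase. The same hybrid with its dispersion term left out gives a 63.3 kcal/mol barrier in electronic energy above the minimum at the reactant end of the path at B3LYP/def2-SVP//B3LYP-D3(BJ)/def2-SVP in the gas phase. Next comes a 68.8 kcal/mol barrier in electronic energy above the minimum at the reactant end of the path at M06-2X/def2-TZVP//B3LYP-D3(BJ)/def2-SVP in the gas phase. The remaining level gives a 68.7 kcal/mol barrier in electronic energy above the minimum at the reactant end of the path at ωB97M-V/def2-TZVP//B3LYP-D3(BJ)/def2-SVP in the gas phase.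

What does the step cost between its two end points? The calculation gives a reaction energy in electronic energy between the minima at the two ends of the path at B3LYP-D3(BJ)/def2-SVP in the gas phase that comes to 46.2 kcal/mol. With the dispersion term left out it gives a reaction energy in electronic energy between the minima at the two ends of the path at B3LYP/def2-SVP//B3LYP-D3(BJ)/def2-SVP in the gas phase that comes to 46.4 kcal/mol. The third level yields a reaction energy in electronic energy between the minima at the two ends of the path at M06-2X/def2-TZVP//B3LYP-D3(BJ)/def2-SVP in the gas phase that comes to 49.4 kcal/mol. The fourth yields a reaction energy in electronic energy between the minima at the two ends of the path at ωB97M-V/def2-TZVP//B3LYP-D3(BJ)/def2-SVP in the gas phase that comes to 52.2 kcal/mol.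

The shifts are then taken against the geometry's own level, in the same order. As for the dispersion term, at B3LYP-D3(BJ)/def2-SVP, in electronic energy, the D3(BJ) dispersion term lowers the barrier, counted from the minimum at the reactant end of the path, by 2.2 kcal/mol. According to the calculation, in electronic energy in the gas phase, the change from B3LYP-D3(BJ)/def2-SVP to M06-2X/def2-TZVP//B3LYP-D3(BJ)/def2-SVP raises the barrier, counted from the minimum at the reactant end of the path, by 7.6 kcal/mol. Likewise, in electronic energy in the gas phase, the change from B3LYP-D3(BJ)/def2-SVP to ωB97M-V/def2-TZVP//B3LYP-D3(BJ)/def2-SVP raises the barrier, counted from the minimum at the reactant end of the path, by 7.5 kcal/mol.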